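`c1cncc([N+:9](=[CH2:7])[CH-:3]/[CH:4]=[CH:8]\[CH3:2])c1`

What happens to the hydrogen shift from C2 to C7 when the group on N9 is changed from 3-pyridyl to 2-furyl? The 3-pyridyl member runs as `c1cncc([N+:9](=[CH2:7])[CH-:3]/[CH:4]=[CH:8]\[CH3:2])c1>>c1cncc([N:9]([CH3:7])/[CH:3]=[CH:4]\[CH:8]=[CH2:2])c1`, the 2-furyl member as `c1coc([N+:9](=[CH2:7])[CH-:3]/[CH:4]=[CH:8]\[CH3:2])c1>>c1coc([N:9]([CH3:7])/[CH:3]=[CH:4]\[CH:8]=[CH2:2])c1`. H2 leaves C2 and lands on C7: H2-C7 forms and H2-C2 breaks in the same step. As drawn, C2-C8 and C4-C3 rise to double bonds, while C8-C4 and N9-C7 drop to single bonds. The varied ring stands on N9, an atom bonded directly to C7, the carbon that receives H2. The change therefore sits next to a reacting atom. C2, the carbon that gives up H2, stands four bonds away from N9, through C3, C4 and C8. Two questions are open. How high is the barrier in each member, and how far has each of the two bonds come at each transition state?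

The energies here share one convention: unless something else is named, barriers are counted from the reactant at its lowest located minimum and given in electronic energy, in the gas phase, at ωB97M-V/def2-TZVP//B3LYP-D3(BJ)/def2-SVP. For the barriers themselves, the calculation finds that from the 3-pyridyl member to the 2-furyl member the barrier in electronic energy above the reactant at its lowest located minimum at ωB97M-V/def2-TZVP//B3LYP-D3(BJ)/def2-SVP in the gas phase goes down by 2.2 kcal/mol, from 7.5 kcal/mol to 5.3 kcal/mol.

The transition states come next, and bond orders are Wiberg bond orders in the IAO basis, at B3LYP-D3(BJ)/def2-SVP. How far has H2-C7, the new bond on the neighbour of N9, come in each member? Here the two members are about the same in the mean share of their change in bond order that the two forming and breaking bonds have made, the share of its change in bond order that H2-C7 has made and the synchronicity, all at the transition state. The other end of the shift is the breaking bond: H2-C2 stands at 29% of its change in bond order at the transition state of the 3-pyridyl member, and H2-C2 stands at 24% of its change in bond order at the transition state of the 2-furyl member. Within each member, the two bonds can be set against each other. At the transition state of the 3-pyridyl member, H2-C2 and H2-C7 are about equally far along, and at the transition state of the 2-furyl member, H2-C2 and H2-C7 are about equally far along. Where on the path do these saddle points stand? The transition state is early in both members.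

The step ends at `C=C/C=C\N(C)c1cccnc1` and `C=C/C=C\N(C)c1ccco1` respectively, and in the calculation the reaction energy in electronic energy between the reactant and the product, each at its lowest located minimum at ωB97M-V/def2-TZVP//B3LYP-D3(BJ)/def2-SVP in the gas phase for the 2-furyl member, -32.9 kcal/mol, is lower than that for the 3-pyridyl member, -29.7 kcal/mol.

The geometry calculations carry barriers of their own, and the barrier in electronic energy above the reactant at its lowest located minimum at B3LYP-D3(BJ)/def2-SVP in the gas phase for the 3-pyridyl member, 5.2 kcal/mol, is higher than that for the 2-furyl member, 3.4 kcal/mol.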